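Both paths begin from the same molecule, `CCC[CH2:7][C:6]Cl`, and both are a shift of one hydrogen. Read the atoms. C6 is bonded to the chlorine and to C7, carries no hydrogen, and is drawn with those two bonds alone. C7 is its neighbour and holds H7, one further hydrogen and the propyl chain. The drawn change is the same on both sides: H7-C6 forms, H7-C7 breaks, and C7-C6 rises to a double bond. H7 moves between two neighbouring carbons, and the rest of the chain stays as drawn.

What separates the two paths, if the bonds are the same? The name of the alkene at the end. One path is drawn as `CCC[CH2:7][C:6]Cl>>CCC/[CH:7]=[CH:6]/Cl` and ends in the E-alkene `CCC/[CH:7]=[CH:6]/Cl`, with the chlorine on C6 and the propyl chain on C7 on opposite sides of the double bond. The other is drawn as `CCC[CH2:7][C:6]Cl>>CCC/[CH:7]=[CH:6]\Cl` and ends in the Z-alkene `CCC/[CH:7]=[CH:6]\Cl`, with those two groups on the same side. Each alkene has one hydrogen on each carbon of the double bond. Three questions stay open, to be taken in turn: where does H7 stand between its two carbons at each transition state, how high is each barrier, and can the calculation separate the two paths?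

Take the E-alkene path. H7 has to leave C7 and reach C6. Where does it stand at the saddle point? In the optimised structure, H7-C6 at the E-alkene transition state, 1.33 Å, and H7-C7, 1.30 Å, are about the same.

And on the Z-alkene path, with the same hydrogen between the same two carbons? Here H7-C7 at the Z-alkene transition state, 1.29 Å, is shorter than H7-C6, 1.36 Å.

Bond orders now join the distances: the bond orders are of Wiberg's kind, in the IAO basis, at B3LYP-D3(BJ)/def2-SVP. How far has each path come at its saddle point? The transition state is central in both paths. Setting the two saddle points side by side, the two paths are about the same in the H7-C7 distance, the share of its change in bond order that H7-C6 has made and the share of its change in bond order that H7-C7 has made, all at the transition state. The H7-C6 distance stands outside that list, with an H7-C6 distance of 1.33 Å at the E-alkene transition state and an H7-C6 distance of 1.36 Å at the Z-alkene transition state.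

How high are the barriers? Energies enter here: what follows is electronic energy at ωB97M-V/def2-TZVP on geometries from B3LYP-D3(BJ)/def2-SVP in the gas phase wherever nothing else is named, with each barrier counted from the reactant at its lowest located minimum. Both paths leave from the one reactant, `CCCC[C]Cl`. The barrier in electronic energy above the reactant at its lowest located minimum at ωB97M-V/def2-TZVP//B3LYP-D3(BJ)/def2-SVP in the gas phase on the Z-alkene path, 7.9 kcal/mol, and that on the E-alkene path, 8.4 kcal/mol, are about the same.

Can the calculation separate the two paths? The barrier in electronic energy above the reactant at its lowest located minimum at ωB97M-V/def2-TZVP//B3LYP-D3(BJ)/def2-SVP in the gas phase of the E-alkene path and that of the Z-alkene path lie 0.5 kcal/mol apart, which counts as about the same. The Z-alkene path and the E-alkene path lie too close to name a winner.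

What of the two alkenes themselves? Each path ends at its own alkene and has its own reaction energy. The reaction energy in electronic energy between the separate, relaxed molecules of the two sides at ωB97M-V/def2-TZVP//B3LYP-D3(BJ)/def2-SVP in the gas phase on the Z-alkene path, -59.3 kcal/mol, and that on the E-alkene path, -58.6 kcal/mol, are about the same.

One question remains, on the method behind the geometries: what barriers does it give on its own? The barrier in electronic energy above the reactant at its lowest located minimum at B3LYP-D3(BJ)/def2-SVP in the gas phase on the E-alkene path, 9.8 kcal/mol, is higher than that on the Z-alkene path, 8.5 kcal/mol.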